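Look at the drawing before anything else, and ask what sits where. Here is the phenyl case: `c1ccc(-[c:5]2o[cH:6][cH:9][cH:7]2)cc1.FC(F)C[CH:2]=[O:1]>>FC(F)C[C@@H:2]1[C@H:6]2O[C@:5](c3ccccc3)([CH:7]=[CH:9]2)[O:1]1`. The furan ring carries a phenyl group on C5, the ring carbon that takes up the aldehyde oxygen O1. The other carbon beside the ring oxygen, C6, carries only a hydrogen and bonds to the aldehyde carbon C2, which holds the difluoroethyl chain. Two bonds form, C6-C2 and C5-O1. C2-O1 drops to a single bond, C6-C9 and C7-C5 each drop to a single bond, and C9-C7 rises to a double bond.

Now make the one change. Replace the phenyl group with a methylthio group and you have `CSc1ccco1`, with the same aldehyde, `O=CCC(F)F`, as its partner. The group sits directly on an atom that gains a bond.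

What would you expect from this swap? The forecaster reasoned that the group on C5 would decide the barrier by what it could feed into that carbon. A sulfur lone pair should donate directly into C5. Phenyl should donate more weakly, and it would lose its conjugation with the furan ring as C5 pyramidalizes. The forecaster expected the methylthio member to have the lower barrier, and it guessed a figure for the gap between the two.

The level is ωB97M-V/def2-TZVP//B3LYP-D3(BJ)/def2-SVP in the gas phase, the energies are given in electronic energy and a barrier is counted from the separated molecules, unless something else is named. Each member's transition state is the endo one; the exo paths are not compared here. On the order of the two barriers, the blind forecast that the methylthio member would have the lower barrier holds: the barrier in electronic energy above the separated molecules at ωB97M-V/def2-TZVP//B3LYP-D3(BJ)/def2-SVP in the gas phase for the methylthio member, 18.5 kcal/mol, is lower than that for the phenyl member, 22.7 kcal/mol. The blind forecast of 2.5 kcal/mol for the gap by which the methylthio member would lie below the other, both barriers taken in electronic energy above the separated molecules at ωB97M-V/def2-TZVP//B3LYP-D3(BJ)/def2-SVP in the gas phase, came out 1.7 kcal/mol too small, which counts as a hit. Going from phenyl to methylthio, the barrier in electronic energy above the separated molecules at ωB97M-V/def2-TZVP//B3LYP-D3(BJ)/def2-SVP in the gas phase of the methylthio member lies 4.2 kcal/mol below that of the phenyl member. A second pair of barriers stands beside these: the barrier in electronic energy above the separated molecules at B3LYP-D3(BJ)/def2-SVP in the gas phase for the methylthio member, 16.0 kcal/mol, is lower than that for the phenyl member, 21.1 kcal/mol.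

Now look at each transition state. The bond orders are of Wiberg's kind, in the IAO basis, at B3LYP-D3(BJ)/def2-SVP. The group stands on C5. Which bond do you ask about next? It is C5-O1, the bond that closes on that carbon. C5-O1 at the transition state of the methylthio member, 2.14 Å, is longer than that bond at the transition state of the phenyl member, 2.06 Å.

And what about C6-C2, the bond at the ring carbon with only a hydrogen? The two members are about the same in the C6-C2 distance, the share of its change in bond order that C6-C2 has made and the share of its change in bond order that C5-O1 has made, all at the transition state.

Which bond is further along in each member? At the transition state of the phenyl member, C5-O1 is less advanced than C6-C2. At the transition state of the methylthio member, C5-O1 is less advanced than C6-C2.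

Where does the saddle point sit on the path? The transition state is central in both members.

And where does each step end? The reaction energy in electronic energy between the separate, relaxed molecules of the two sides at ωB97M-V/def2-TZVP//B3LYP-D3(BJ)/def2-SVP in the gas phase for the methylthio member, -1.4 kcal/mol, is lower than that for the phenyl member, 1.1 kcal/mol.

Does the barrier go along with the C5-O1 distance at the transition state?

In this pair the lower barrier in electronic energy above the separated molecules at ωB97M-V/def2-TZVP//B3LYP-D3(BJ)/def2-SVP in the gas phase goes with the longer C5-O1 distance at the transition state.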